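In `COc1cccc([B@@H-:9](C)[N+:3](C)=[CH2:8])c1>>COc1cccc([B:9](C)[N:3](C)[CH3:8])c1`, the bond H9-C8 has to form and the bond B9-H9 has to break. On the left, B9 carries H9, a methyl group and the aryl ring with its methoxy group, and it is joined to N3. N3 carries a methyl group and is drawn double to the methylene end C8, with a formal minus on B9 and a formal plus on N3. On the right both formal charges are gone, C8-N3 drops to a single bond, and C8 is a methyl group on N3. As drawn, from left to right, this step is a hydride shift from boron to carbon in the Lewis adduct of a borane and an imine. The step starts from the Lewis adduct of the borane and the imine, and the B-N bond stays; the saddle point and the path are computed here for that adduct alone, in the gas phase.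

How high is the saddle point between these two ends, and what does "the barrier" mean for one and the same saddle point? Here the level is ωB97M-V/def2-TZVP//B3LYP-D3(BJ)/def2-SVP in the gas phase, energies are told in electronic energy and a barrier is measured from the reactant at its lowest located minimum, save where something else is named. For this step the calculation finds a barrier of 29.4 kcal/mol at ωB97M-V/def2-TZVP//B3LYP-D3(BJ)/def2-SVP in the gas phase, in electronic energy, above the reactant at its lowest located minimum.

What becomes of that number once the vibrations of the molecule enter? The zero-point term comes in next, and the step then shows a barrier of 28.0 kcal/mol at ωB97M-V/def2-TZVP//B3LYP-D3(BJ)/def2-SVP in the gas phase, in electronic energy with zero-point energy, above the reactant at its lowest located minimum. Going from electronic energy to electronic energy with zero-point energy at B3LYP-D3(BJ)/def2-SVP in the gas phase lowers the barrier, counted from the reactant at its lowest located minimum, by 1.4 kcal/mol.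

And in enthalpy? Here the calculation has a barrier of 27.8 kcal/mol at ωB97M-V/def2-TZVP//B3LYP-D3(BJ)/def2-SVP in the gas phase, in enthalpy, above the reactant at its lowest located minimum.

What of the free energy? The free energy of activation is the Gibbs energy of the saddle point minus the Gibbs energy of the reactant, the quantity that enters a rate constant. The harmonic treatment yields a barrier of 28.6 kcal/mol at ωB97M-V/def2-TZVP//B3LYP-D3(BJ)/def2-SVP in the gas phase, in free energy (harmonic, 1 atm), above the reactant at its lowest located minimum. Going from electronic energy to free energy (harmonic, 1 atm) at B3LYP-D3(BJ)/def2-SVP in the gas phase moves the barrier, counted from the reactant at its lowest located minimum, by 0.8 kcal/mol: the two values count as about the same.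

Does the treatment of the low modes matter? Treated after Grimme, they give a barrier of 28.2 kcal/mol at ωB97M-V/def2-TZVP//B3LYP-D3(BJ)/def2-SVP in the gas phase, in free energy (low modes after Grimme, 1 atm), above the reactant at its lowest located minimum.

What does the standard state do? With the other standard state the step shows a barrier of 28.6 kcal/mol at ωB97M-V/def2-TZVP//B3LYP-D3(BJ)/def2-SVP in the gas phase, in free energy (harmonic, 1 M), above the reactant at its lowest located minimum and a barrier of 28.2 kcal/mol at ωB97M-V/def2-TZVP//B3LYP-D3(BJ)/def2-SVP in the gas phase, in free energy (low modes after Grimme, 1 M), above the reactant at its lowest located minimum.

From where is all this counted? Each value so far starts at the reactant at its lowest located minimum. The path through the saddle point has a minimum of its own at its reactant end, and from there the count comes to a barrier of 28.8 kcal/mol at ωB97M-V/def2-TZVP//B3LYP-D3(BJ)/def2-SVP in the gas phase, in electronic energy, above the minimum at the reactant end of the path.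

Where does the step lead?

The step has a reaction energy of -32.5 kcal/mol at ωB97M-V/def2-TZVP//B3LYP-D3(BJ)/def2-SVP in the gas phase, in electronic energy, between the minima at the two ends of the path.

The same path has a reaction energy of -33.2 kcal/mol at B3LYP-D3(BJ)/def2-SVP in the gas phase, in electronic energy, between the minima at the two ends of the path.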